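`[Pd:5](<-[P:2](C(C)(C)C)(C(C)(C)C)c1ccccc1-c1ccccc1)([CH2:6][CH2:1]c1cnc(cn1)C(=O)NCc1ccccc1)[Br:3]`

A pyrazine ring carrying a benzyl amide sits on C1, and C1 is bonded to C6, the carbon through which this alkyl chain is attached to Pd5. Here is the step: `[Pd:5](<-[P:2](C(C)(C)C)(C(C)(C)C)c1ccccc1-c1ccccc1)([CH2:6][CH2:1]c1cnc(cn1)C(=O)NCc1ccccc1)[Br:3]>>[PdH:5]<-1(<-[CH2:6]=[CH:1]1c1cnc(C(=O)NCc2ccccc2)cn1)([Br:3])<-[P:2](C(C)(C)C)(c1ccccc1-c1ccccc1)C(C)(C)C`. What sits on the metal? The ligands on Pd5 at the start include a biphenylyl di-tert-butylphosphine and bromide. At the start H1 and C1 are held by Pd5 in an agostic contact that is not drawn. The step is the loss of a beta hydrogen from a palladium alkyl to the metal. What happens to the bonds? As drawn, Pd5-H1 forms, and C1-H1 breaks; C1 joins Pd5 as part of the bound alkene. The source of energies and geometries is a neural network potential, OrbMol v2.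

The forecaster saw the kind of step, the drawing and a short note on the start, and no number. It reasoned that the carbon-hydrogen bond was already stretched by the metal, and that with no ligand leaving and no site opening, the step was only a short slide of H1 onto Pd5, which pointed to a small barrier. It judged that the bulky phosphine stayed in place and that the arriving hydride avoided facing it, a comfortable arrangement. The electron-poor pyrazine, it thought, weakened donation from the carbon-hydrogen bond at the start and made the alkene a better acceptor, with conjugation to the ring adding stabilisation, which left the product only mildly uphill. A crowded metal hydride alkene complex, in its view, usually lay somewhat above the agostic form. With the product uphill, it placed the saddle late, near the product, with the new metal-hydrogen bond nearly formed and the old carbon-hydrogen bond well stretched.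

Now for the calculation, and follow H1 first. C1-H1 moves from 1.20 Å in the starting form to 1.61 Å at the top of the barrier; the guess for C1-H1 in the transition state, 1.48 Å, turned out 0.13 Å too short. Pd5-H1 is 1.55 Å at the top of the barrier and 1.52 Å in the final form; for Pd5-H1 at the transition state the guess came to 1.58 Å, 0.03 Å too long. What does the rest of the metal's shell do? Pd5-C1 is 2.31 Å in the starting form and 2.24 Å at the top of the barrier. Pd5-C6 is 2.13 Å at the top of the barrier, against 2.01 Å in the starting form and 2.32 Å in the final form. Pd5-P2 passes from 2.43 Å in the starting form to 2.36 Å at the top of the barrier and to 2.29 Å in the final form, while Pd5-Br3 goes from 2.46 Å through 2.52 Å at the top of the barrier to 2.56 Å. And the carbon chain? C6-C1 runs from 1.48 Å in the starting form to 1.40 Å at the top of the barrier and to 1.36 Å in the final form. On Pd5, C6 lies opposite P2 at the start and the former H1 opposite Br3 at the end, and no rearranged form was examined.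

OrbMol v2 imitates ωB97M-V/def2-TZVPD; a small network trained at this level on like steps corrected its electronic energies. What do the energies say? The measure is gas-phase electronic energy, from the first minimum. This step has a 2.2 kcal/mol barrier. The barrier rests on a single starting conformer. The guess for the barrier, 5.0 kcal/mol, came out 2.8 kcal/mol too high. The step ends 3.2 kcal/mol below its start, and the guess of 3.0 kcal/mol for end minus start came out 6.2 kcal/mol too high. What limits these figures? One barrier of the step, forward or back, lies near the method's error. Zero-point energy is missing from the electronic energies, while a hydrogen moves in this step.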